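`c1ccc([C:4]#[N+:6][N-:2][C:3](c2cccnc2)=[CH2:7])cc1>>c1ccc([C:4]2=[N:6][N:2]=[C:3](c3cccnc3)[CH2:7]2)cc1`

`FC(F)(F)[C:3](=[CH2:7])[N-:2][N+:6]#[C:4]c1ccccc1>>FC(F)(F)[C:3]1=[N:2][N:6]=[C:4](c2ccccc2)[CH2:7]1`

The pair shown is made of two reactions of a single class: from left to right as drawn, a 1,5-electrocyclisation of an N-vinyl nitrile imine each time.

The single change between the two reactions is the group on C3: a 3-pyridyl ring in the 3-pyridyl member, a trifluoromethyl group in the trifluoromethyl member. The left-hand side of each reaction is an open chain. A phenyl group stands on C4, C4 is triply bonded to N6, and N6 carries a positive formal charge. N6 is bonded to N2, which carries a negative formal charge. N2 is singly bonded to C3, and C3 is doubly bonded to the methylene carbon C7. The right-hand side of each reaction is a neutral five-membered ring with two adjacent nitrogen atoms. One new bond closes this ring: C4-C7 forms, and the ring runs through C4, N6, N2, C3 and C7. No pair of atoms bonded on the left-hand side is separated on the right-hand side. N2-C3 rises to a double bond. C3-C7 drops to a single bond. C4-N6 is drawn triple on the left-hand side and double on the right-hand side. The formal charges on N6 and N2 are gone. On both sides the varied group stands directly on C3, an atom whose bonds change. In the ring, C3 lies between N2 and C7, and the group is a substituent on that ring atom. C3 is bonded to C7, one end of the new bond.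

Lower means further towards the negative; at 1.0 kcal/mol or less apart, two reaction energies are too close to call; the level B3LYP-D3(BJ)/def2-SVP and the gas phase are common to the four reaction energies; for both members the reaction energy is taken between the reactant and the product, each at its lowest located minimum, right-hand side less left-hand side; the structures of reactants and products were optimised once, at B3LYP-D3(BJ)/def2-SVP, and their harmonic frequencies come from that level too; the conditions behind a free energy are an ideal gas at 1 atm for each molecule, and 298.15 K.

In electronic energy, -41.9 kcal/mol is computed as the reaction energy of the 3-pyridyl member, -36.4 kcal/mol as that of the trifluoromethyl member; the two differ by 5.5 kcal/mol, with the 3-pyridyl member the lower.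

The 3-pyridyl member has a reaction energy of -38.0 kcal/mol in free energy, the trifluoromethyl member one of -33.4 kcal/mol; the difference comes to 4.6 kcal/mol, and the lower value belongs to the 3-pyridyl member.

The difference, the trifluoromethyl member's reaction energy less the 3-pyridyl member's, is what a formal exchange would cost or give: the trifluoromethyl member's reaction forwards together with the 3-pyridyl member's backwards.

Between electronic energy and free energy the shifts in reaction energy are +3.9 kcal/mol for the 3-pyridyl member, +3.0 kcal/mol for the trifluoromethyl member; the difference between the two changes by 0.9 kcal/mol, from +5.5 kcal/mol to +4.6 kcal/mol.

In this class, where 86 pairs of 59 reactions are counted, this change of the kind of energy shifts a reaction energy by 3.6 kcal/mol and the difference within a pair by 0.3 kcal/mol, median sizes; in eight pairs out of ten the difference changes by at most 0.7 kcal/mol; for the 54 pairs that can be ranked in electronic energy, the ranking in free energy is the same in 49, reversed in none and too close to call in 5; this pair was itself counted.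

Looking ahead to the next pair of this class, estimate the difference in free energy by the one in electronic energy; eight times out of ten the two lie within 0.7 kcal/mol; of the 54 ranked pairs the ranking survives in 49; the 0.3 kcal/mol of a difference compares with 3.6 kcal/mol for a reaction energy on its own: at least double; the accuracy of the harmonic treatment is not what these counts test.

In this pair the difference changes by 0.9 kcal/mol, outside the rule's 0.7 kcal/mol; the ranking is the same both times: the 3-pyridyl member lies lower in electronic energy and in free energy.

How often such an estimate holds was counted on some computed cases of the class; for further cases it may hold less often.

On the same geometries the more reliable ωB97M-V/def2-TZVP gives electronic reaction energies of -52.4 kcal/mol for the 3-pyridyl member and -48.3 kcal/mol for the trifluoromethyl member.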